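How high is the barrier of this step, when the calculation offers so many numbers for it?

Let us start with the drawing, `CC(=O)/[CH:9]=[N+:5](/C)[O-:6].c1cc([C:2]#[CH:1])ccn1>>CC(=O)[C@H:9]1[N:5](C)[O:6][C:2](c2ccncc2)=[CH:1]1`. C9 carries an acetyl group and a hydrogen and is doubly bonded to N5, and N5 carries a methyl group and O6. On the other partner, C1 is the end of the triple bond and holds a hydrogen, while C2 carries the pyridine ring. C9-C1 and O6-C2 are the two bonds that form, so a ring of five atoms closes, and C9-N5 drops to a single bond and C1-C2 to a double bond.

The step drawn here, read from left to right, is a 1,3-dipolar cycloaddition of a nitrone to an alkyne.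

From the structures one would expect the acetyl group on C9 to withdraw electron density from the dipole. The forecaster reasoned that this would lower its acceptor orbital and bring it into better match with the alkyne. The pyridine ring should make the alkyne somewhat electron-poor. The forecaster judged both partners moderately activated, and it inferred a barrier from that. The forecaster reasoned that a weak alkyne pi bond and the nitrone pi system would be traded for two sigma bonds. The step should then run strongly downhill.

Now for the numbers, one at a time. One convention comes first: unless the sentence names something else, read every energy as electronic energy at ωB97M-V/def2-TZVP on geometries from B3LYP-D3(BJ)/def2-SVP in the gas phase and every barrier as measured from the separated molecules. The calculation gives an 11.2 kcal/mol barrier at ωB97M-V/def2-TZVP//B3LYP-D3(BJ)/def2-SVP in the gas phase, in electronic energy, above the separated molecules. The blind forecast of 17.0 kcal/mol for the barrier in electronic energy above the separated molecules at ωB97M-V/def2-TZVP//B3LYP-D3(BJ)/def2-SVP in the gas phase turned out 5.8 kcal/mol too high.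

All the figures that come next belong to that one saddle point, and only the kind of energy changes. With zero-point energy, the saddle point has an 11.8 kcal/mol barrier at ωB97M-V/def2-TZVP//B3LYP-D3(BJ)/def2-SVP in the gas phase, in electronic energy with zero-point energy, above the separated molecules. Enthalpy is the next kind, and the step shows an 11.5 kcal/mol barrier at ωB97M-V/def2-TZVP//B3LYP-D3(BJ)/def2-SVP in the gas phase, in enthalpy, above the separated molecules. Free energy comes after that, and here we arrive at a 23.9 kcal/mol barrier at ωB97M-V/def2-TZVP//B3LYP-D3(BJ)/def2-SVP in the gas phase, in free energy (harmonic, 1 atm), above the separated molecules.

The soft vibrations need a word of their own. The treatment of low modes after Grimme gives each vibration an entropy between that of a harmonic oscillator and that of a free rotor, the closer to the rotor the softer the vibration, while zero-point energy and enthalpy stay harmonic. Under that treatment the step shows a 25.0 kcal/mol barrier at ωB97M-V/def2-TZVP//B3LYP-D3(BJ)/def2-SVP in the gas phase, in free energy (low modes after Grimme, 1 atm), above the separated molecules.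

The standard state is the remaining choice. The harmonic treatment there gives a 22.0 kcal/mol barrier at ωB97M-V/def2-TZVP//B3LYP-D3(BJ)/def2-SVP in the gas phase, in free energy (harmonic, 1 M), above the separated molecules. The low modes after Grimme give a 23.2 kcal/mol barrier at ωB97M-V/def2-TZVP//B3LYP-D3(BJ)/def2-SVP in the gas phase, in free energy (low modes after Grimme, 1 M), above the separated molecules.

Now to where the step leads. The path ends with a reaction energy of -39.5 kcal/mol at B3LYP-D3(BJ)/def2-SVP in the gas phase, in electronic energy, between the minima at the two ends of the path. The same path closes on a reaction energy of -45.0 kcal/mol at ωB97M-V/def2-TZVP//B3LYP-D3(BJ)/def2-SVP in the gas phase, in electronic energy, between the minima at the two ends of the path. The separated molecules give a reaction energy of -51.3 kcal/mol at ωB97M-V/def2-TZVP//B3LYP-D3(BJ)/def2-SVP in the gas phase, in electronic energy, between the separate, relaxed molecules of the two sides. The blind forecast of -45.0 kcal/mol for the reaction energy in electronic energy between the separate, relaxed molecules of the two sides at ωB97M-V/def2-TZVP//B3LYP-D3(BJ)/def2-SVP in the gas phase turned out 6.3 kcal/mol too high.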